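`C=C[C:5]#[N+:2][O-:6].O=C1C=C(F)C(=O)[CH:8]=[CH:1]1`

The ring of atoms in which the bonds change has five atoms at the saddle point: C5, N2 and O6 from one molecule, C1 and C8 from the other, in the reaction `C=C[C:5]#[N+:2][O-:6].O=C1C=C(F)C(=O)[CH:8]=[CH:1]1>>C=C[C:5]1=[N:2][O:6][C@H:1]2C(=O)C=C(F)C(=O)[C@@H:8]12`.

As drawn, from left to right, this step is a 1,3-dipolar cycloaddition of a nitrile oxide to an alkene.

Note to self: take the partners one at a time. One partner is `C=C[C:5]#[N+:2][O-:6]`, the nitrile oxide. It is a short chain, with C5 triple-bonded to N2 and N2 bonded to O6, a formal plus charge on N2 and a formal minus charge on O6. C5 carries a vinyl group, so the carbon end of the chain has a carbon-carbon double bond right beside it, and that double bond is still there in the product as drawn. O6 carries nothing besides N2.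

The other partner is `O=C1[CH:1]=[CH:8]C(=O)C(F)=C1`, the alkene. It is a six-membered ring with two carbonyl groups across the ring from each other and two ring double bonds between them. One of these double bonds is C8-C1, and each of its carbons has one hydrogen. The other double bond has the fluorine on one of its carbons. Walk round the ring: C8 is joined to a carbonyl carbon, and that carbonyl carbon is joined to the carbon with the fluorine. C1 is joined to the other carbonyl carbon, whose other ring neighbour is a carbon with a hydrogen. So each of C1 and C8 has a carbonyl group next to it, and the fluorine sits two ring bonds from C8 and three from C1.

Now the bond changes. Two bonds form: C5-C8 and O6-C1. C5-N2 drops to a double bond, and C8-C1 drops to a single bond. N2-O6 is drawn single on both sides of the arrow, and the formal charges are gone on the right. Nothing is drawn as breaking.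

The product is `C=C[C:5]1=[N:2][O:6][C@H:1]2C(=O)C=C(F)C(=O)[C@@H:8]12`. C5, N2, O6, C1 and C8 make a five-membered ring, fused to the six-membered ring along C1-C8. The pairing as drawn joins the carbon end of the chain to C8, on the fluorine's side of the ring, and the oxygen end to C1. The vinyl group stays on C5, C1 and C8 each keep their hydrogen and are drawn with a defined configuration, and the six-membered ring keeps both carbonyl groups and the double bond with the fluorine.

At B3LYP-D3(BJ)/def2-SVP in the gas phase: electronic energies, counted from the complex of the two partners; a bond's progress is the share made of its change in Wiberg bond order between the path's two ends.

14.0 kcal/mol up to the saddle point, -23.3 kcal/mol from end to end of the path.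

The saddle point in numbers: C5-C8 2.16 Å (bond order 0.32) and O6-C1 2.22 Å (bond order 0.26).

At the saddle point the two forming bonds have come 31% of their way on the mean; its class, 1,461 steps computed alike, has a median of 26%, with eight of ten from 21% to 31%: this step lies at the upper edge of that span, within a point of its end.

Of these steps the half with a reaction energy of -34.6 kcal/mol or under has its saddle points at a median of 24%, the other half at 29%: in this class the bonds have come less far at the saddle points of the more downhill steps; this step is of the less downhill half.

Its class beside two others computed alike, in the order of their median reaction energies; each gives that median and the median of how far the bonds have come at the saddle points: this step's own class, 1,461 steps: -34.6 kcal/mol, 26%; 37 steps of the kind a transfer of two hydrogens from formic acid to an imine, drawn as one step: -17.3 kcal/mol, 50%; 44 steps of the kind a loss of carbon dioxide from a 1,3,4-oxathiazol-2-one to a nitrile sulfide: +8.6 kcal/mol, 62%.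

In this step's class the bonds have come within 5 points of the class's median in eight of ten or more of the steps: so much to allow for on a next step of the class; less far the more downhill that next step is. On the same geometries the more reliable ωB97M-V/def2-TZVP gives this step a reaction energy of -33.2 kcal/mol. At ωB97M-V/def2-TZVP the median reaction energy for this step's class would be about -45 kcal/mol in place of -34.6 kcal/mol. At ωB97M-V/def2-TZVP the median reaction energy for the loss of carbon dioxide from a 1,3,4-oxathiazol-2-one to a nitrile sulfide would be about +18 kcal/mol in place of +8.6 kcal/mol.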